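A: The forecaster could see the two structures, `C[N:8]1[C@H](C#N)[CH2:7]1` and `C[NH+:8]1[C@H](C#N)[CH-:7]1`, the list of bonds that change, and the level and medium. It saw no number of the calculation.

B: What do the drawings alone show?

A: A three-membered ring made of N8, C7 and a carbon that carries the cyano group. N8 also bears a methyl group. C7-H7 breaks and N8-H7 forms. C7 and N8 are ring neighbours, so H7 moves across one ring bond, and no bond between heavy atoms changes. In the product N8 is drawn with a positive formal charge and C7 with a negative one.

B: Three reacting atoms, then, closing a small ring of their own at the transition state. How did the forecaster reason toward a barrier?

A: The forecaster reasoned that H7 would have to pass through a bridging position over the ring bond, with poor overlap. It reasoned that the ring would restrict the angles of approach. The forecaster also thought that the separated charges of the product would find nothing around them to steady them. The cyano group would help only inductively, in the forecaster's view, since it stands on the other ring carbon. The methyl group on N8 was expected to add hardly anything.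

B: And the position of the saddle point?

A: The forecaster argued that a product so costly should pull the transition state toward itself. It expected the bond from C7 to H7 to be stretched considerably, and it expected the bond from N8 to H7 to be close to its final length. The forecaster inferred both distances from the length that the ring bond under the bridge should have.

B: Geometry before energy. Where does H7 stand in the calculation?

A: It starts with C7-H7 measuring 1.09 Å at the reactant end of the path. At the saddle point the calculation gives 1.15 Å for N8-H7 and 1.41 Å for C7-H7 at the transition state. The path ends with N8-H7 measuring 1.02 Å at the product end of the path, and the path has a single stage.

B: How is the motion across the saddle shared out?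

A: The calculation finds a single imaginary frequency of 1110i cm-1. Within that mode, of the stretching of the two forming and breaking bonds in the imaginary mode, C7-H7 makes up 65%.

B: Bond orders and charges need a definition.

A: Here the charges are IAO charges and the bond orders are of Wiberg's kind, in the IAO basis, at B3LYP-D3(BJ)/def2-SVP. The calculation gives a bond order of 0.54 for N8-H7 at the transition state and a bond order of 0.35 for C7-H7. As an average, the two forming and breaking bonds have made 62% of their change in bond order on average.

B: Where does the charge go?

A: The calculation has C7 with a charge of -0.15 e at the reactant end of the path and H7 with a charge of 0.15 e. At the saddle point it has C7 with a charge of -0.35 e at the transition state and H7 with a charge of 0.28 e. For the nitrogen it gives N8 with a charge of -0.24 e at the reactant end of the path and then N8 with a charge of -0.24 e at the transition state.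

B: Now the energies. On which convention?

A: For those, what follows is electronic energy at ωB97M-V/def2-TZVP on geometries from B3LYP-D3(BJ)/def2-SVP in the gas phase wherever nothing else is named, with each barrier counted from the minimum at the reactant end of the path. The calculation gives a 69.1 kcal/mol barrier in electronic energy above the minimum at the reactant end of the path at ωB97M-V/def2-TZVP//B3LYP-D3(BJ)/def2-SVP in the gas phase. For the whole step it gives a reaction energy of 50.6 kcal/mol in electronic energy between the minima at the two ends of the path at ωB97M-V/def2-TZVP//B3LYP-D3(BJ)/def2-SVP in the gas phase.

B: Then the guesses, one by one. The height?

A: On the height: the blind forecast of 68.0 kcal/mol for the barrier in electronic energy above the minimum at the reactant end of the path at ωB97M-V/def2-TZVP//B3LYP-D3(BJ)/def2-SVP in the gas phase came out 1.1 kcal/mol too low, which counts as a hit.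

B: The position?

A: On the position: the blind forecast that the transition state would be late holds: the saddle point is late.

B: The forming bond?

A: For that distance, the blind forecast of 1.24 Å for N8-H7 at the transition state came out 0.09 Å too long, which counts as a hit.

B: And the breaking bond?

A: For the other distance, the forecast of 1.38 Å for C7-H7 came out 0.03 Å too short, which counts as a hit.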